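The bonds to make and break stand in this drawing, `COC(OC)/[N:2]=[C:4](\C)[N:8](C)[C:1](C)=O>>COC(OC)[N:2](/[C:4](C)=[N:8]/C)[C:1](C)=O`: C1-N2 forms and C1-N8 breaks. The step drawn here, read from left to right, is a 1,3-shift of an acyl group between the two nitrogens of an amidine. What is the reactant, then? You have an amidine whose carbon C4 carries a methyl group and is joined to two differently substituted nitrogens. N2 is joined to C4 by the double bond and carries a dimethoxymethyl group, whose carbon holds two methoxy groups and a hydrogen. N8 is joined to C4 by a single bond and carries a methyl group and the acetyl group, of which C1 is the carbonyl carbon. And the product? Here N2 has three single bonds: to C4, to the dimethoxymethyl carbon and to C1. N8 now has two neighbours, C4 and its methyl carbon. What happens between C4 and the two nitrogens? N8-C4 rises to a double bond, and C4-N2 drops to a single bond. No structure was relaxed in a solvent model: each such model acts on the gas-phase geometries as they are; as its zero a barrier has the reactant at its lowest located minimum; all barriers rest on electronic energies from B3LYP-D3(BJ)/def2-SVP. This step has a barrier of 27.6 kcal/mol in the gas phase and one of 26.4 kcal/mol in a conductor-like polarizable continuum model of acetonitrile: a change of -1.2 kcal/mol. Looking at all 86 counted steps of this class, the median shift of the barrier is -2.1 kcal/mol; eight of ten lie between -3.8 kcal/mol and -0.8 kcal/mol; this step is one of the counted; it lies within that span. When a further step of the class is taken up, the barrier in the gas phase less 2.1 kcal/mol serves as the estimate of the one in the conductor-like model of acetonitrile; that estimate has a margin of 1.7 kcal/mol, the farthest that the span runs from its median; no error of a continuum model is in that margin, only the spread of the shift; more than half of the median shift is margin here (1.7 kcal/mol of 2.1 kcal/mol): the direction carries to a further step, the size much less so. With this step's own numbers the rule reads 27.6 kcal/mol less 2.1 kcal/mol, or 25.5 kcal/mol; the barrier computed in the conductor-like model of acetonitrile is 26.4 kcal/mol, so that 0.9 kcal/mol lies between the two, inside the margin; had nothing been taken off, 1.2 kcal/mol would lie between the two.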